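`Clc1ccc([C:9]#[N+:5][S-:4])cc1.C[C:8]#[CH:7]`

The nitrile sulfide `[S-:4][N+:5]#[C:9]c1ccc(Cl)cc1` carries a para-chlorophenyl ring on C9, and its reacting chain runs from C9 through N5 to S4. The alkyne partner has a hydrogen on C7 and the varied group on C8: methyl in `[CH:7]#[C:8]C`, oxazol-2-yl in `[CH:7]#[C:8]c1ncco1`. Two bonds must form, C9-C8 and S4-C7. The one change therefore sits directly on an atom that gains a bond, while the nitrile sulfide stays the same in both members.

What should the group on C8 do to the barrier? The forecaster reasoned that a methyl group offers no conjugation and would leave the empty orbital of the alkyne relatively high. The forecaster judged the oxazol-2-yl ring a moderate acceptor and a conjugating group. That ring was expected to lower the empty orbital and to spread charge from C8 across its own system. The forecaster expected the oxazol-2-yl member to have the lower barrier. It guessed the size of the gap as well.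

What follows is electronic energy at ωB97M-V/def2-TZVP on geometries from B3LYP-D3(BJ)/def2-SVP in the gas phase wherever nothing else is named, with each barrier counted from the separated molecules. On the direction of the effect, the blind forecast that the oxazol-2-yl member would have the lower barrier holds: the barrier in electronic energy above the separated molecules at ωB97M-V/def2-TZVP//B3LYP-D3(BJ)/def2-SVP in the gas phase for the oxazol-2-yl member, 6.7 kcal/mol, is lower than that for the methyl member, 13.3 kcal/mol. The blind forecast of 2.5 kcal/mol for the gap by which the oxazol-2-yl member would lie below the other, both barriers taken in electronic energy above the separated molecules at ωB97M-V/def2-TZVP//B3LYP-D3(BJ)/def2-SVP in the gas phase, came out 4.1 kcal/mol too small.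

How large is the effect of the one change? In the calculation, for the group on C8, the barrier in electronic energy above the separated molecules at ωB97M-V/def2-TZVP//B3LYP-D3(BJ)/def2-SVP in the gas phase of the oxazol-2-yl member lies 6.6 kcal/mol below that of the methyl member. Alongside it, the barrier in electronic energy above the separated molecules at B3LYP-D3(BJ)/def2-SVP in the gas phase for the oxazol-2-yl member, 4.0 kcal/mol, is lower than that for the methyl member, 9.9 kcal/mol.

What do the two transition states look like? The varied group stands on C8. The bond to ask about next is C9-C8. C9-C8 at the transition state of the oxazol-2-yl member, 2.40 Å, is longer than that bond at the transition state of the methyl member, 2.32 Å. The other new bond closes at the hydrogen-bearing end of the alkyne. S4-C7 at the transition state of the methyl member, 2.65 Å, is longer than that bond at the transition state of the oxazol-2-yl member, 2.51 Å.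

By bond order is meant the Wiberg bond order in the IAO basis, at B3LYP-D3(BJ)/def2-SVP. How far has each new bond come? The two members are about the same in the share of its change in bond order that C9-C8 has made and the share of its change in bond order that S4-C7 has made, all at the transition state. For the methyl member taken alone, at the transition state of the methyl member, S4-C7 and C9-C8 are about equally far along. Along the path as a whole, the transition state is early in both members.

Where does the step end? The two products are `Cc1csnc1-c1ccc(Cl)cc1` and `Clc1ccc(-c2nscc2-c2ncco2)cc1`, each with a five-membered ring that holds sulfur and nitrogen side by side. The reaction energy in electronic energy between the separate, relaxed molecules of the two sides at ωB97M-V/def2-TZVP//B3LYP-D3(BJ)/def2-SVP in the gas phase for the methyl member, -84.4 kcal/mol, is higher than that for the oxazol-2-yl member, -89.4 kcal/mol.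

Does the S4-C7 distance at the transition state go along with the barrier in this pair?

In this pair the lower barrier in electronic energy above the separated molecules at ωB97M-V/def2-TZVP//B3LYP-D3(BJ)/def2-SVP in the gas phase goes with the shorter S4-C7 distance at the transition state.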